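`C/[CH:3]=[CH:6]/[CH2:5][O:4]/[CH:9]=[CH:7]\C#N`

The bond to be made is C7-C3 and the bond to be broken is O4-C5, as the reaction `C/[CH:3]=[CH:6]/[CH2:5][O:4]/[CH:9]=[CH:7]\C#N>>C[C@H:3]([CH:6]=[CH2:5])[C@H:7](C#N)[CH:9]=[O:4]` has them drawn. The reactant is an open-chain allyl vinyl ether. C3 carries the methyl group and is double-bonded to C6; C6 is joined to the methylene carbon C5; C5 is joined to the ether oxygen O4; O4 is joined to C9; and C9 is double-bonded to C7, which carries the cyano group. Read along this chain, the labelled atoms run C3, C6, C5, O4, C9, C7, and the two ends of that run are the atoms that have to bond. Across the C3-C6 double bond, the methyl group and C5 stand trans; across the C7-C9 double bond, O4 and the cyano group stand cis. Each carbon keeps its valence only if the double bonds shift as well. C9-O4 rises to a double bond and C5-C6 rises to a double bond, while C7-C9 drops to a single bond and C6-C3 drops to a single bond. All of this belongs to the same step, a Claisen rearrangement. The product is an aldehyde, with O4 as the carbonyl oxygen on C9. C9 is attached to C7, which bears the cyano group and is bonded to C3. C3 bears the methyl group and a vinyl group made of C6 and C5, with C5 as its terminal methylene. C3 and C7, each with a defined configuration in the drawn product, are neighbouring stereocentres. How high is the barrier to this reorganisation?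

Energies are electronic, at B3LYP-D3(BJ)/def2-SVP; the barrier is counted from the minimum at the reactant end of the path; each number in a solvent rests on single points at the gas-phase geometries and is set against the gas phase; 0.5 kcal/mol or less counts as about the same. The rearrangement has, in the calculation, a barrier of 29.6 kcal/mol in the gas phase. The saddle point in question has the reacting atoms C3, C6, C5, O4, C9 and C7 in a ring of six atoms, in the shape of a boat. Acetonitrile lowers the barrier by 3.5 kcal/mol in the conductor-like model and lowers it by 3.0 kcal/mol in SMD. Toluene lowers the barrier by 1.8 kcal/mol in the conductor-like model and lowers it by 1.2 kcal/mol in SMD. Acetonitrile leaves the barrier 1.7 kcal/mol below where toluene leaves it, both in the conductor-like model. By charge is meant the IAO charge. The labelled atoms are the five carbons C3, C5, C6, C7 and C9 and the oxygen O4, and the bonds changing at them are C7-C3, O4-C5, C9-O4, C5-C6, C7-C9 and C6-C3. At the transition state the labelled atoms bear 0.15 e more charge, signs aside, than at the reactant end of the path. In every 100 steps computed alike whose labelled atoms bear over 0.10 e more charge, signs aside, at the transition state, acetonitrile in the conductor-like model lowers the barrier in 64, raises it in 16 and leaves it about the same in 20: this step belongs to the 64 with the lower barrier; in SMD acetonitrile lowers this step's barrier.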